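Two bonds have to be made in `CC[C:2](C)=[N+:6]=[N-:1].COCC[C:3]#[CH:5]>>CC[C@@:2]1(C)[N:6]=[N:1][CH:5]=[C:3]1CCOC`: C2-C3 and N1-C5. C2 carries a methyl and an ethyl group and is the carbon end of the diazo unit, with N6 at its centre and N1 at its terminus. C3 carries the methoxyethyl chain, and C5 is the terminal alkyne carbon with its hydrogen. No bond is drawn as breaking outright. C2-N6 drops to a single bond, and C3-C5, a triple bond in the alkyne, stands as a double bond in the product. The drawn product contains a ring of five atoms: C2, N6, N1, C5 and C3.

The step drawn here, read from left to right, is a 1,3-dipolar cycloaddition of a diazo compound to an alkyne.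

The saddle point was located at B3LYP-D3(BJ)/def2-SVP in the gas phase, and there the reacting atoms form a ring of five atoms. The minima on both sides were optimised at that level as well, and each further level in this discussion is a single point on those same structures. Two questions are open. How high is the barrier to this ring closure, and what is the energy of the step as a whole? And how far do those two numbers differ from level to level, for this one saddle point?

What follows is electronic energy at B3LYP-D3(BJ)/def2-SVP in the gas phase, with each barrier counted from the separated molecules, wherever nothing else is named. The calculation finds a barrier of 9.9 kcal/mol at B3LYP-D3(BJ)/def2-SVP in the gas phase, in electronic energy, above the separated molecules. For the whole step, the optimised structures yield a -57.2 kcal/mol reaction energy at B3LYP-D3(BJ)/def2-SVP in the gas phase, in electronic energy, between the separate, relaxed molecules of the two sides.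

The next level is ωB97X-D/def2-SVP, which shares its basis set with the level of the optimisation. Single points on the same geometries give a barrier of 12.6 kcal/mol at ωB97X-D/def2-SVP//B3LYP-D3(BJ)/def2-SVP in the gas phase, in electronic energy, above the separated molecules. The step as a whole comes out with a -63.5 kcal/mol reaction energy at ωB97X-D/def2-SVP//B3LYP-D3(BJ)/def2-SVP in the gas phase, in electronic energy, between the separate, relaxed molecules of the two sides. Set against B3LYP-D3(BJ)/def2-SVP, ωB97X-D/def2-SVP//B3LYP-D3(BJ)/def2-SVP raises the barrier, counted from the separated molecules, by 2.7 kcal/mol; both barriers are in electronic energy in the gas phase.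

Keeping that functional and changing the basis set leads to ωB97X-D/6-311+G(d,p). On those geometries the calculation returns a barrier of 13.9 kcal/mol at ωB97X-D/6-311+G(d,p)//B3LYP-D3(BJ)/def2-SVP in the gas phase, in electronic energy, above the separated molecules. For the whole step it returns a -60.3 kcal/mol reaction energy at ωB97X-D/6-311+G(d,p)//B3LYP-D3(BJ)/def2-SVP in the gas phase, in electronic energy, between the separate, relaxed molecules of the two sides. Set against B3LYP-D3(BJ)/def2-SVP, ωB97X-D/6-311+G(d,p)//B3LYP-D3(BJ)/def2-SVP raises the barrier, counted from the separated molecules, by 4.0 kcal/mol; both barriers are in electronic energy in the gas phase.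

A different functional with a different basis set enters with M06-2X/6-31G(d). The saddle point then stands at a barrier of 12.1 kcal/mol at M06-2X/6-31G(d)//B3LYP-D3(BJ)/def2-SVP in the gas phase, in electronic energy, above the separated molecules. The two sides of the step are separated by a -62.4 kcal/mol reaction energy at M06-2X/6-31G(d)//B3LYP-D3(BJ)/def2-SVP in the gas phase, in electronic energy, between the separate, relaxed molecules of the two sides. Set against B3LYP-D3(BJ)/def2-SVP, M06-2X/6-31G(d)//B3LYP-D3(BJ)/def2-SVP raises the barrier, counted from the separated molecules, by 2.2 kcal/mol; both barriers are in electronic energy in the gas phase.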